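`CCOC(=O)[C:3]1=[CH:1][C@H:4](C)[N:5]=[N:2][CH2:9]1>>CCOC(=O)[C:3](/[CH:1]=[CH:4]\C)=[CH2:9].[N:5]#[N:2]`

`COC(OC)[C:3]1=[CH:1][C@@H:4](C)[N:5]=[N:2][CH2:9]1>>COC(OC)[C:3](/[CH:1]=[CH:4]\C)=[CH2:9].[N:5]#[N:2]`

Read from left to right, both reactions drawn here are of one class: each is a retro-Diels-Alder loss of dinitrogen from a 3,6-dihydropyridazine to a diene.

The group on C3 is the single change between the two structures: the ethoxycarbonyl member carries an ethyl ester joined through its carbonyl carbon, and the dimethoxymethyl member carries a carbon with one hydrogen and two methoxy groups. Each reactant is a six-membered ring of four carbons and two adjacent nitrogens. Around the ring in both members run C3, C1, C4, N5, N2 and C9, closing back to C3. C3 and C1 share the carbon-carbon double bond of the ring, N5 and N2 share the nitrogen-nitrogen double bond, C4 bears a methyl group and one hydrogen, and C9 is a methylene. In both reactions C4-N5 and C9-N2 break, and no new bond forms between atoms that were apart. C4-C1 rises to a double bond, C3-C9 rises to a double bond, C1-C3 drops to a single bond, and N2-N5 rises to a triple bond. The changed group stands on C3, an atom that keeps all its neighbours, and C3 is next to C9, which gives up N2. The products are dinitrogen, from N2 and N5, and an open-chain diene, with C9 as a methylene end, the changed group on C3 and the methyl group on C4.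

Two barriers that lie 1.0 kcal/mol or less apart count as too close to call; electronic energy and the level B3LYP-D3(BJ)/def2-SVP apply to every barrier here; the energies in both media rest on the geometries optimised in the gas phase; either member's barrier starts from the reactant at its lowest located minimum.

For the ethoxycarbonyl member the barrier in the gas phase is 11.9 kcal/mol, for the dimethoxymethyl member it is 13.7 kcal/mol: the ethoxycarbonyl member has the lower barrier, by 1.8 kcal/mol.

The ethoxycarbonyl member's barrier stands at 14.0 kcal/mol and the dimethoxymethyl member's at 16.5 kcal/mol in a conductor-like polarizable continuum model of acetonitrile: the two lie 2.5 kcal/mol apart, and the ethoxycarbonyl member has the lower barrier.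

Set against the gas phase, the conductor-like model of acetonitrile moves the ethoxycarbonyl member's barrier by +2.1 kcal/mol and the dimethoxymethyl member's by +2.8 kcal/mol; taken as the dimethoxymethyl member's barrier less the ethoxycarbonyl member's, the gap is +1.8 kcal/mol in the gas phase and +2.5 kcal/mol in the conductor-like model of acetonitrile, a move of 0.7 kcal/mol.

Over 315 counted pairs, made of 253 reactions of this class, the sizes of the moves have these medians: 1.9 kcal/mol for a barrier, 0.4 kcal/mol for a gap; for eight of ten gaps the move is 0.8 kcal/mol or less; 144 of the pairs have a gap that is called in the gas phase: in the conductor-like model of acetonitrile the order is kept in 124 of these, turned round in 1 and too close to call in 19; this pair is one of those counted.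

If a further pair of this class is in question, the gap in the gas phase carries over to the conductor-like model of acetonitrile as it is, within 0.8 kcal/mol in eight cases of ten; the barriers themselves move at least twice as far: 1.9 kcal/mol in the median against 0.4 kcal/mol; these numbers are on the change of medium alone, not on how true the continuum model is.

This pair's own move of the gap, 0.7 kcal/mol, lies within the 0.8 kcal/mol that covers eight cases of ten; the order of the two holds, with the ethoxycarbonyl member the lower in the gas phase as in the conductor-like model of acetonitrile.

How often such an estimate holds was counted on some computed cases of the class; for further cases it may hold less often.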